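`CC[C:1](=O)[O:7]/[C:9](C)=[CH:2]\[C:3](C(F)(F)F)=[O:5]>>CC[C:1](=O)[O:5]/[C:3](C(F)(F)F)=[CH:2]\[C:9](C)=[O:7]`

`CC(C)(C)[C:1](=O)[O:7]/[C:9](C)=[CH:2]\[C:3](C(F)(F)F)=[O:5]>>CC(C)(C)[C:1](=O)[O:5]/[C:3](C(F)(F)F)=[CH:2]\[C:9](C)=[O:7]`

The two reactions drawn here belong to one class: read from left to right, each is a 1,5-shift of an acyl group between the two oxygens of an enol ester of a 1,3-dicarbonyl compound.

The single change between the two structures is the group on C1: an ethyl group in the ethyl member, a tert-butyl group in the tert-butyl member. Everything else in the two drawings is identical, atom for atom. Note for later: that group is bonded directly to C1, and C1 is itself a reacting atom, one that gains a bond and loses a bond. The varied group therefore sits on a reacting atom and keeps its own bonds throughout.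

Now the molecule. C1 is the carbonyl carbon of the acyl group, and O7 links it to C9. C9 carries a methyl group and a double bond to C2. C2 is bonded to C3, and C3 carries a trifluoromethyl group and a double bond to O5.

The reaction, the same for both members: O5-C1 forms and O7-C1 breaks. Through the chain between the two oxygens, the drawn bonds switch: C9-O7 rises to a double bond, C3-C2 rises to a double bond, O5-C3 drops to a single bond and C2-C9 drops to a single bond.

Each product is again an enol ester, with the acyl group now on O5. C3 is its enol carbon, still holding the trifluoromethyl group, and C9 is a ketone carbon, still holding the methyl group.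

A barrier means, for both members, the height above the reactant at its lowest located minimum; electronic energy and the gas phase hold for every barrier here; a gap is called only where it is larger than 1.0 kcal/mol; the geometries come from B3LYP-D3(BJ)/def2-SVP for both levels.

The barriers at B3LYP-D3(BJ)/def2-SVP are 13.4 kcal/mol for the ethyl member and 12.2 kcal/mol for the tert-butyl member; the tert-butyl member's is the lower by 1.2 kcal/mol.

At ωB97M-V/def2-TZVP, the ethyl member has a barrier of 15.6 kcal/mol and the tert-butyl member one of 14.6 kcal/mol; at 1.0 kcal/mol apart the two are too close to call.

The ethyl member's barrier moves by +2.2 kcal/mol from B3LYP-D3(BJ)/def2-SVP to ωB97M-V/def2-TZVP, the tert-butyl member's by +2.4 kcal/mol; with its sign, as the tert-butyl member's barrier less the ethyl member's, the gap reads -1.2 kcal/mol and then -1.0 kcal/mol: a move of 0.2 kcal/mol.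

Among 311 counted pairs that 235 reactions of the class form, 1.9 kcal/mol is the median size of a barrier's move and 0.4 kcal/mol that of a gap's; eight of ten gaps move by 0.8 kcal/mol or less; where the gap is called at B3LYP-D3(BJ)/def2-SVP, in 175 pairs, the order holds at ωB97M-V/def2-TZVP in 146, turns in none and is too close to call in 29; the count holds this pair too.

Where a further pair of the class comes in, the gap at ωB97M-V/def2-TZVP is usually found within 0.8 kcal/mol of the gap at B3LYP-D3(BJ)/def2-SVP; a single barrier is another matter: its median move, 1.9 kcal/mol, is at least twice the gap's, 0.4 kcal/mol; the 0.8 kcal/mol comes from the spread of the gaps' moves and holds nothing of the error of either level.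

For this pair the gap's move is 0.2 kcal/mol: within the 0.8 kcal/mol of eight in ten; the order of the two is called at B3LYP-D3(BJ)/def2-SVP and too close to call at ωB97M-V/def2-TZVP.

How often such an estimate holds was counted on some computed cases of the class; for further cases it may hold less often.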